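`[CH2:2]=[CH:8]CN(C(=O)Nc1sc2cc(OC(F)(F)F)ccc2n1)c1[c:9]cccc1S`

How high is the barrier for the radical carbon C9 to bond to C2?

We write the step on the board: `[CH2:2]=[CH:8]CN(C(=O)Nc1sc2cc(OC(F)(F)F)ccc2n1)c1[c:9]cccc1S>>c1[c:9]2c(N(C[CH:8][CH2:2]2)C(=O)Nc2sc3c(ccc(OC(F)(F)F)c3)n2)c(S)cc1`. The drawing shows a six-membered ring closure by an aryl radical on an allyl group.

Let us read the reactant slowly. C9 is a ring carbon of the benzene ring, and it carries the unpaired electron. Its neighbour in the ring bears a nitrogen, and the next ring carbon round from that neighbour bears the thiol group. The same nitrogen holds the allyl group: a methylene, then C8, then the terminal carbon C2. It also holds a carbonyl group, which joins through a second nitrogen to a benzothiazole ring with a trifluoromethoxy group on it.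

Now the bonds. C2-C9 forms, and nothing drawn breaks. C2-C8 falls to a single bond, and the product carries its unpaired electron on C8.

What do we want from the transition state? How long is the forming bond there, and how long is the double bond beside it? The calculation finds C2-C9 of length 2.32 Å at the transition state, with C2-C8 of length 1.35 Å at the saddle point. We put the other two pictures of C2-C8 next to that, with C2-C8 of length 1.32 Å at the reactant end and C2-C8 measuring 1.49 Å at the product end of the path. The optimised product has a C2-C9 length of 1.51 Å at the path's product end.

Now we turn to the energies, and here barriers count from the minimum on the reactant side, in gas-phase electronic energy. OrbMol v2 (a neural network potential) provided both energies and geometries.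

So how high is the climb to this transition state? We find a barrier of 4.7 kcal/mol. And where does the step finish? The two minima give a -38.6 kcal/mol reaction energy, between the minima at either end. A single initial conformer stands behind the barrier. The potential mimics ωB97M-V in def2-TZVPD.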